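As drawn, the reactant `[CH2:7]=[N:4]O[C:2](=[O:5])O` is a chain in which C2 carries a hydroxyl group, the doubly bonded O5 and a bridging oxygen that leads on to N4. N4 in turn is doubly bonded to C7, a terminal methylene carbon. The product `O[C@:2]12[O:5][CH2:7][N:4]1O2` keeps every one of these connections and adds two. C2-N4 forms, and C7-O5 forms. C2-O5 drops to a single bond, and C7-N4 drops to a single bond. The four reacting atoms make a ring of four. The bridging oxygen that already joined C2 and N4 now spans one edge of that ring, so the product is bicyclic. C2 ends up bonded to three oxygens and one nitrogen.

What would one anticipate from this drawing alone? The forecaster reasoned that closing C2-N4 at the outset would make the smallest possible cycle directly, and it thought the angle of attack for that closure would be poor. It reasoned that O5 reaching for C7 would trace a wider loop through the bridging oxygen, which should be the easier geometry. The forecaster held that C7 should be the site on the imine most open to attack by oxygen. It therefore expected the oxygen-to-carbon bond to come first. The forecaster pictured a charge-separated region of the path after that bond, and it expected the second closure to follow as a separate stage. It expected the product to lie high in energy, so that the transition state should come late. For the same reasons it expected the barrier to be very high.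

For the path itself two conventions are needed: the level is B3LYP-D3(BJ)/def2-SVP in the gas phase and the energies are given in electronic energy, unless something else is named; a barrier is counted from the minimum at the reactant end of the path; and the bond orders are of Wiberg's kind, in the IAO basis. The place to look at the reactant end is the pair of contacts that are to become bonds: 4% into the stretch of the path in which the bonds change, the electronic energy at B3LYP-D3(BJ)/def2-SVP in the gas phase stands at 24.2 kcal/mol above the minimum at the reactant end of the path; C2-N4 is 2.21 Å long (bond order 0.02), C7-O5 is 2.12 Å long (0.12).

On the sequence of the two closures, the blind forecast that C7-O5 would change before C2-N4 along the path holds: along the path C7-O5 changes before C2-N4. The calculation adds that C7-O5 is half changed at 37% of the stretch of the path in which the bonds change, whereas C2-N4 is half changed at 75% of that stretch. On whether this sequence divides the path, the blind forecast that the path would run in two stages does not hold: the path runs in one stage.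

Where, then, does the summit stand? According to the calculation, the transition state lies at 68% of the stretch of the path in which the bonds change. On its position, the blind forecast that the transition state would be late holds: judged by how far the bond changes have come, the transition state is late.

Beyond the summit the same two distances are again what to inspect, now close to the product end: 95% into the stretch of the path in which the bonds change, the electronic energy at B3LYP-D3(BJ)/def2-SVP in the gas phase stands at 51.2 kcal/mol above the minimum at the reactant end of the path; C2-N4 is 1.60 Å long (bond order 0.73), C7-O5 is 1.44 Å long (0.91).

There remains the height of the climb. The calculation gives a 59.6 kcal/mol barrier in electronic energy above the minimum at the reactant end of the path at B3LYP-D3(BJ)/def2-SVP in the gas phase. A single-point energy on the same geometries gives a 55.2 kcal/mol barrier in electronic energy above the minimum at the reactant end of the path at ωB97M-V/def2-TZVP//B3LYP-D3(BJ)/def2-SVP in the gas phase. As to the height, the blind forecast of 58.0 kcal/mol for the barrier in electronic energy above the minimum at the reactant end of the path at B3LYP-D3(BJ)/def2-SVP in the gas phase came out 1.6 kcal/mol too low, which counts as a hit.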